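Notes on one step, for later. What the forecaster could see: the two structures, the bonds that change, the level, the medium and what was asked. What it could not see: any number from the calculation.

The step as drawn: `CN(C)C(=O)[CH:6]=[N+:7]=[N-:3].COC(OC)[C:2]#[CH:4]>>COC(OC)[C:2]1=[CH:4][C@H:6](C(=O)N(C)C)[N:7]=[N:3]1`. As drawn, from left to right, this step is a 1,3-dipolar cycloaddition of a diazo compound to an alkyne. Partner A is `CN(C)C(=O)[CH:6]=[N+:7]=[N-:3]`, which bears N3, C6 and N7, and partner B is `[CH:4]#[C:2]C(OC)OC`, which bears C2 and C4.

Reading the drawing: C6 bears one hydrogen and the dimethylamide group, and it is joined to N7, which is joined to the end atom N3. In partner B, C4 is the alkyne carbon with the hydrogen on it, and C2 bears the carbon with the two methoxy groups. Two new bonds form, C6-C4 and N3-C2. C6-N7 drops to a single bond and C4-C2 drops to a double bond. The product ring has five atoms: C2, C4, C6, N7 and N3.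

Now the forecaster's route from those structures. The forecaster reasoned that C6 carried the negative character of the dipole, and that the amide group softened it without removing it. It concluded that C6 was the nucleophilic end. C6-C4 should be the tighter of the two forming bonds, at the unsubstituted alkyne carbon. The forecaster reasoned that N3 was the electrophilic end. N3-C2 would stay clearly longer, at the internal carbon that bears the methoxy-substituted group. The forecaster judged that neither partner was strongly activated. It reasoned that the cyclic arrangement would add an entropy cost to the barrier. Both forming bonds should stay long against their final lengths. The forecaster concluded that the transition state would be early.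

Now the calculation. Start with the path as a whole: along the path the bonds change in one stage.

Next, the geometry of the saddle point. The optimised structure has a C6-C4 distance of 2.19 Å at the transition state. The forecast of 2.22 Å for C6-C4 came out 0.03 Å too long, which counts as a hit. The other forming bond comes in with an N3-C2 distance of 2.28 Å. The forecast of 2.60 Å for N3-C2 came out 0.32 Å too long. For scale, the finished ring has a C6-C4 distance of 1.49 Å at the product end of the path and an N3-C2 distance of 1.43 Å.

Then how far the bonding has come. By bond order is meant the Wiberg bond order in the IAO basis, by charge the IAO charge, at B3LYP-D3(BJ)/def2-SVP. The two new contacts carry a bond order of 0.32 for C6-C4 at the transition state and a bond order of 0.26 for N3-C2. Among the bonds already present, the same structure has a bond order of 1.28 for C6-N7, a bond order of 2.54 for C4-C2 and a bond order of 2.28 for N7-N3. C6-C4 stands at 31% of its change in bond order, and N3-C2 stands at 24% of its change in bond order. The calculation assigns a synchronicity of 0.86 at the transition state. The two forming bonds have made 28% of their change in bond order on average at the transition state. The blind forecast that the transition state would be early holds: the transition state is early.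

Worth keeping the orbitals beside this. Partner A has the HOMO of partner A at -6.5 eV at B3LYP-D3(BJ)/def2-SVP and the LUMO of partner A at -1.9 eV at B3LYP-D3(BJ)/def2-SVP. Partner B has the HOMO of partner B at -7.5 eV at B3LYP-D3(BJ)/def2-SVP and the LUMO of partner B at 0.7 eV at B3LYP-D3(BJ)/def2-SVP. The gap from the HOMO of partner A to the LUMO of partner B at B3LYP-D3(BJ)/def2-SVP, 7.2 eV, is larger than the gap from the HOMO of partner B to the LUMO of partner A at B3LYP-D3(BJ)/def2-SVP, 5.5 eV. Charge moves between the two as well: partner A has given up 0.08 e of charge at the transition state, and partner B has taken up 0.08 e of charge at the transition state.

On to energies. Energies are given in free energy (harmonic, 1 atm) at ωB97M-V/def2-TZVP//B3LYP-D3(BJ)/def2-SVP in the gas phase and a barrier is counted from the complex of the two partners, unless something else is named. Reaching the saddle-point geometry has a price for each partner. The electronic distortion energy of partner B at B3LYP-D3(BJ)/def2-SVP in the gas phase, 8.2 kcal/mol, is smaller than that of partner A, 23.6 kcal/mol. The 23.6 kcal/mol of electronic energy to distort partner A, the 8.2 kcal/mol of electronic energy to distort partner B and the electronic interaction energy of -19.1 kcal/mol between them add up to the barrier of 12.7 kcal/mol in electronic energy above the separated molecules at B3LYP-D3(BJ)/def2-SVP in the gas phase.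

Beyond the saddle point the path ends at the ring, with a reaction energy that comes to -42.2 kcal/mol in free energy (harmonic, 1 atm) between the minima at the two ends of the path at ωB97M-V/def2-TZVP//B3LYP-D3(BJ)/def2-SVP in the gas phase.

Last comes the climb from the complex, which stands at a barrier of 24.4 kcal/mol in free energy (harmonic, 1 atm) above the complex of the two partners at ωB97M-V/def2-TZVP//B3LYP-D3(BJ)/def2-SVP in the gas phase. The blind forecast of 24.0 kcal/mol for the barrier in free energy (harmonic, 1 atm) above the complex of the two partners at ωB97M-V/def2-TZVP//B3LYP-D3(BJ)/def2-SVP in the gas phase came out 0.4 kcal/mol too low, which counts as a hit.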